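Start with the two molecules as drawn. The azide `N#Cc1ccc([N:7]=[N+:6]=[N-:9])cc1` has a benzene ring on N7, and that ring has a cyano group at its para position. N6 stands in the middle of the azide and N9 at its free end. The alkyne `C[C:8]#[C:2]c1ccoc1` has a methyl group on C8 and a furyl ring on C2. What can these two do? Each end of the azide can bond to either alkyne carbon, and that gives you two paths. Two bonds form on each of them, and each product is a five-membered ring of three nitrogens and two carbons. Path 1 pairs the ends this way: `N#Cc1ccc([N:7]=[N+:6]=[N-:9])cc1.C[C:8]#[C:2]c1ccoc1>>C[c:8]1[n:7](-c2ccc(C#N)cc2)[n:6][n:9][c:2]1-c1ccoc1`. There N7-C8 forms and N9-C2 forms. You can see that the methyl carbon lands beside the nitrogen with the aryl ring, and the furyl carbon lands beside N9. Path 2 takes the other pairing: `N#Cc1ccc([N:7]=[N+:6]=[N-:9])cc1.C[C:8]#[C:2]c1ccoc1>>C[c:8]1[n:9][n:6][n:7](-c2ccc(C#N)cc2)[c:2]1-c1ccoc1`. Here N7-C2 forms and N9-C8 forms. Now the furyl ring and the aryl ring stand on neighbouring ring atoms, and the methyl carbon lands beside N9.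

What would you predict from these drawings alone? Here is a blind forecast. The forecaster reasoned that the cyano group would pull electron density from N7 through the ring. It reasoned, mistakenly, that N7 would thus be the electrophilic end of the azide and that N9 would stay nucleophilic; in an azide the substituted nitrogen is the nucleophilic end and the free end is the electrophilic one. The forecaster thought that the furyl ring would donate into the triple bond and that C8 would be the carbon better placed for attack by an electrophile. From that mistaken view of the azide, the forecaster expected that the natural pairing would be N7 with C8 and N9 with C2. The forecaster argued that path 2 would force the furyl and aryl rings to twist against each other and lose conjugation. It reasoned that the small methyl group of path 1 would leave the furyl ring free to stay coplanar with the new ring. The forecaster expected that path 1 would have the lower barrier because both lines of argument pointed to it. The forecaster judged that the gap would be neither negligible nor large since the alkyne should be only modestly polarised.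

One convention for all that comes: unless the sentence names something else, read every energy as electronic energy at ωB97M-V/def2-TZVP on geometries from B3LYP-D3(BJ)/def2-SVP in the gas phase and every barrier as measured from the separated molecules. On the order of the two barriers: the blind forecast that path 1 would have the lower barrier does not hold: the barrier in electronic energy above the separated molecules at ωB97M-V/def2-TZVP//B3LYP-D3(BJ)/def2-SVP in the gas phase on path 1, 21.3 kcal/mol, is higher than that on path 2, 19.3 kcal/mol. The blind forecast of 2.0 kcal/mol for the gap by which path 1 would lie below the other, both barriers taken in electronic energy above the separated molecules at ωB97M-V/def2-TZVP//B3LYP-D3(BJ)/def2-SVP in the gas phase, came out 4.0 kcal/mol too large.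

Now walk each path to its transition state. How far apart are the reacting atoms on path 1? N7-C8 at the transition state of path 1, 2.30 Å, is longer than N9-C2, 2.11 Å. For the next question, the bond orders are of Wiberg's kind, in the IAO basis, at B3LYP-D3(BJ)/def2-SVP. How far have those bonds come? In that measure, N7-C8 has made 19% of its change in bond order at the transition state of path 1, while N9-C2 has made 25% of its change in bond order. And on path 2? N7-C2 at the transition state of path 2, 2.34 Å, is longer than N9-C8, 2.07 Å. The same measure says that N7-C2 has made 17% of its change in bond order at the transition state of path 2, while N9-C8 has made 26% of its change in bond order. Where do these saddle points stand along their paths? The transition state is early in both paths.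

Which path does the calculation favour, then? Path 2 is favoured over path 1, of the paths computed. In the calculation, the barrier in electronic energy above the separated molecules at ωB97M-V/def2-TZVP//B3LYP-D3(BJ)/def2-SVP in the gas phase of path 2 lies 2.0 kcal/mol below that of path 1. What about the two products? The reaction energy in electronic energy between the separate, relaxed molecules of the two sides at ωB97M-V/def2-TZVP//B3LYP-D3(BJ)/def2-SVP in the gas phase on path 1, -69.4 kcal/mol, and that on path 2, -69.3 kcal/mol, are about the same. Finally, take one more look at the barriers: the barrier in electronic energy above the separated molecules at B3LYP-D3(BJ)/def2-SVP in the gas phase on path 1, 15.3 kcal/mol, is higher than that on path 2, 13.1 kcal/mol.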